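The bonds to be made and broken can be read from the labelled reaction, `O[C:9](O)=[O:4].CC(C)[CH2:7]C>>CC(C)[CH:7](C)[C:9](O)(O)[OH:4]`: C9-C7 and O4-H7 form, C7-H7 breaks, and C9-O4 drops to a single bond. The steps of its class are taken from two public data sets and computed anew: those in which the same pattern of bonds between the same elements forms, breaks and changes in order.

What are the two molecules? One is carbonic acid. Its central carbon, C9, bears two hydroxyl groups and a double bond to O4, and it carries no hydrogen. The other is isopentane, a branched open-chain hydrocarbon of five carbons, with no ring and no multiple bond.

Which carbon of the hydrocarbon takes part? C7 is its methylene carbon. It bears H7, a second hydrogen, a methyl group and an isopropyl group. The branch point of the chain is the neighbouring carbon of the isopropyl group, and that carbon keeps all its bonds as drawn. The second hydrogen on C7 also stays where it is.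

Where do the parted atoms go? C7 and H7 separate, and each finds a new partner in the carbonyl unit of the acid: C7 on C9, the former H7 on O4. At the saddle point the reacting atoms C9, O4, H7 and C7 form a ring of four atoms.

What is new in the product? Two molecules have become one, with no atom lost. The new C9-C7 bond joins the two carbon skeletons. C9 now bears three hydroxyl groups and C7, all by single bonds, and O4 is one of those hydroxyl oxygens, bearing the former H7. C7 is left with one hydrogen, the methyl group, the isopropyl group and C9.

Gas phase, electronic energies, barriers from the separated molecules; the geometries come from B3LYP-D3(BJ)/def2-SVP. -6.2 kcal/mol: by so much this step's barrier moves from B3LYP/def2-SVP, 87.6 kcal/mol, to B3LYP-D3(BJ)/def2-SVP, 81.4 kcal/mol. Its class, 89 steps computed alike, has a median of -4.8 kcal/mol for that change, with eight of ten from -6.6 kcal/mol to -3.8 kcal/mol: this step lies inside that span. What to allow for on a next step of this class computed alike: 1.8 kcal/mol around the barrier at B3LYP/def2-SVP with the class's median added, as in eight of ten or more of these steps. For this step too the sum came within the allowance: 82.8 kcal/mol, 1.4 kcal/mol from its barrier at B3LYP-D3(BJ)/def2-SVP; without the median added the miss is 6.2 kcal/mol; this step is itself among the 89 steps counted.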